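`C=C[N:2]=[N+:4]=[N-:7].CC/[CH:3]=[CH:6]/C=O>>C=C[N:2]1[N:4]=[N:7][C@H:6](C=O)[C@H:3]1CC`

`C[N:2]=[N+:4]=[N-:7].CC/[CH:3]=[CH:6]/C=O>>CC[C@H:3]1[N:2](C)[N:4]=[N:7][C@@H:6]1C=O`

One class holds both reactions shown: taken from left to right as drawn, either one is a 1,3-dipolar cycloaddition of an azide to an alkene.

The single change between the two structures is the group on N2: a vinyl group in the vinyl member, a methyl group in the methyl member. Each left-hand side holds two separate molecules. One is the organic azide, a chain of three nitrogens, N2, N4 and N7, with the changed group on its N2 end, a positive formal charge on N4 and a negative one on N7. The other is the same aldehyde in both members, an alkene with C3 and C6 as its double-bonded carbons, an ethyl group on C3 and the formyl group on C6. Each right-hand side holds one molecule, a five-membered ring of N2, N4, N7, C6 and C3, with no formal charges left. Both reactions make the same changes. Two new bonds form, N2-C3 and N7-C6. N2-N4 drops to a single bond, and C3-C6 drops to a single bond. No atom leaves: each right-hand side holds every atom of its left-hand side. The vinyl group and the methyl group sit directly on N2 on both sides, on an atom whose bonds change, bonded to the azide chain on the left and to the ring on the right.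

One definition serves both members: right-hand side less left-hand side, taken between the separate, relaxed molecules of the two sides; the structures of reactants and products were optimised once, at B3LYP-D3(BJ)/def2-SVP, and both levels use them; the four reaction energies are electronic energies, computed for the gas phase; lower means further towards the negative; at 1.0 kcal/mol or less apart, two reaction energies are too close to call.

The vinyl member's reaction energy at B3LYP-D3(BJ)/def2-SVP amounts to -25.9 kcal/mol, the methyl member's to -24.9 kcal/mol, 1.0 kcal/mol from each other: no lower member is named.

At B3LYP-D3(BJ)/def2-TZVP the reaction energy of the vinyl member is -19.2 kcal/mol and that of the methyl member -17.5 kcal/mol; the vinyl member's reaction energy is the lower of the two, by 1.7 kcal/mol.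

The difference, the methyl member's reaction energy less the vinyl member's, is what a formal exchange would cost or give: the methyl member's reaction forwards together with the vinyl member's backwards.

Putting B3LYP-D3(BJ)/def2-TZVP in place of B3LYP-D3(BJ)/def2-SVP shifts the vinyl member's reaction energy by +6.7 kcal/mol and the methyl member's by +7.4 kcal/mol; the difference was +1.0 kcal/mol and becomes +1.7 kcal/mol: a change of 0.7 kcal/mol.

For this class the count runs over 490 pairs, which draw on 505 reactions: one reaction energy shifts by 6.8 kcal/mol and a pair's difference by 0.4 kcal/mol (median sizes); in eight pairs out of ten the difference changes by 0.9 kcal/mol at most; for the 350 pairs that can be ranked at B3LYP-D3(BJ)/def2-SVP, the ranking at B3LYP-D3(BJ)/def2-TZVP is the same in 299, reversed in 1 and too close to call in 50; the pairs counted for the class include this pair.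

If a pair is a new one of this class, the difference at B3LYP-D3(BJ)/def2-TZVP can be put equal to the one at B3LYP-D3(BJ)/def2-SVP, a rule that is off by 0.9 kcal/mol or less eight times out of ten; the ranking is kept in 299 of 350 ranked pairs; a difference changes by 0.4 kcal/mol in the median, a reaction energy on its own shifts by 6.8 kcal/mol: at least twice as much; agreement between the two settings is counted; the accuracy of either level is a separate matter.

Carried over unchanged, this pair's difference would be off by 0.7 kcal/mol, within the 0.9 kcal/mol allowed; the call is too close at B3LYP-D3(BJ)/def2-SVP; at B3LYP-D3(BJ)/def2-TZVP the lower reaction energy belongs to the vinyl member.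

How often such an estimate holds was counted on some computed cases of the class; for further cases it may hold less often.

For steps of this kind the more reliable ωB97M-V/def2-TZVP puts the reaction energy about 10 kcal/mol lower than B3LYP-D3(BJ)/def2-TZVP does.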